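Student: How far along its path does the saddle point of this step lie, and does the step go with its class?

Tutor: Start with the bonds that have to change. Four of them do in `C[C@@H:5]1[O:3][CH:1]=[C:2]1C1CC1>>C/[CH:5]=[C:2](\C1CC1)[CH:1]=[O:3]`: O3-C5, O3-C1, C2-C5 and C1-C2.

The step drawn here, read from left to right, is a four-electron ring opening of a 2H-oxete.

Now read the two structures one at a time. The reactant `C[C@@H:5]1[O:3][CH:1]=[C:2]1C1CC1` holds a four-membered ring of three carbons and one oxygen. Walk round it from the oxygen: O3 is bonded to C1, C1 is double-bonded to C2, C2 is bonded to C5, and C5 is bonded back to O3. The product `C/[CH:5]=[C:2](/[CH:1]=[O:3])C1CC1` has no such ring. It is an open chain, an aldehyde with a carbon-carbon double bond next to its carbonyl group. C1 is the aldehyde carbon, O3 is its carbonyl oxygen, C2 is bonded to C1, and C5 stands at the end of the chain.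

Take the bonds in turn. O3-C5 breaks, and it is the one bond of the four that is lost outright. O3-C1 rises to a double bond. C2-C5 rises to a double bond. C1-C2 drops to a single bond. Those last three join atoms that are bonded in the reactant already, and no new pair of atoms becomes bonded. Count it in electron pairs: the pair of the O3-C5 bond and the second pair of the C1-C2 double bond are the two that move, and they end up between O3 and C1 and between C2 and C5.

Next, see what the reacting atoms carry. C5 bears a methyl group and a hydrogen, and it is a stereocentre in the reactant. C2 bears a cyclopropyl group, a three-membered carbon ring, and that ring stands unchanged on both sides of the arrow. C1 bears a hydrogen, and O3 bears nothing beyond its bonds to C1 and C5. All of these groups stay on their atoms in the product, which is drawn with one defined geometry: the methyl group on C5 stands on the same side of the C2-C5 double bond as the cyclopropyl group on C2.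

That gives one bond that breaks and three that change order. The question left for the path is how far O3-C5 has come at the saddle point.

Energies are electronic, at B3LYP-D3(BJ)/def2-SVP in the gas phase, counted from the minimum at the reactant end of the path; how far a bond has come means the share made of its change in Wiberg bond order between the path's two ends. 24.0 kcal/mol up to the saddle point, -25.7 kcal/mol from end to end of the path. At the saddle point O3-C5 measures 1.98 Å (bond order 0.52). There the breaking bond has come 46% of its way; in its class, 209 steps computed alike, the median is 48% and eight of ten lie between 45% and 57%: this step lies at the lower edge of that span, within a point of its end. Halved at the median of their reaction energies, -27.6 kcal/mol, these steps show a median of 48% at the saddle points of the more downhill half and of 50% in the other half: 2 points apart, the more downhill half the less far along, but step by step the tie is weak (a correlation of +0.23 between reaction energy and progress; under +0.50): in this class the two halves do not part clearly; this step is of the less downhill half. Three classes, computed alike and ordered by their median reaction energies, each with that median and, behind it, the median of how far the bonds have come at its saddle points: a Diels-Alder reaction, 3,848 steps: -34.9 kcal/mol, 35%; this step's class, 209 steps: -27.6 kcal/mol, 48%; a [1,5]-sigmatropic hydrogen shift, 508 steps: -3.4 kcal/mol, 49%. Within 9 points of the median of this step's class: there lie eight of ten or more of its steps, and so much a next step of the class has to allow for.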